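`CCC(=O)[CH2:9][c:5]1[n:4][o:7][c:8](=O)[o:6]1>>CCC(=O)[CH2:9][N:4]=[C:5]=[O:6].O=[C:8]=[O:7]`

`CCOC(=O)[CH2:9][c:5]1[n:4][o:7][c:8](=O)[o:6]1>>CCOC(=O)[CH2:9][N:4]=[C:5]=[O:6].O=[C:8]=[O:7]`

Each of the two reactions drawn here, read from left to right, is a loss of carbon dioxide from a dioxazolone to an isocyanate (the Lossen type).

Same in both: a five-membered dioxazolone ring made of C5, N4, O7, C8 and O6, with an exocyclic carbonyl oxygen on C8 and a methylene carbon, C9, on C5. Connections, for later: C5 is bonded to N4 and O6, N4 to O7, and C8 to O7 and O6. The bond changes are shared too, by the propanoyl member and the ethoxycarbonyl member alike. C9-N4 forms. C9-C5 breaks, N4-O7 breaks and C8-O6 breaks. C5-O6 rises to a double bond, and O7-C8 rises to a double bond. Each member gives two products. One is carbon dioxide, built from C8, O7 and the exocyclic oxygen. The other is an isocyanate, with the chain N4, C5, O6 attached to C9 through N4.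

What differs is one group, and it sits directly on C9, an atom where one bond forms and one breaks. In the propanoyl member it is a ketone: the carbonyl carbon on C9 carries an ethyl group. In the ethoxycarbonyl member it is an ester: the carbonyl carbon on C9 carries an ethoxy group. Neither group has a bond that changes in the drawing.

Two barriers that lie 1.0 kcal/mol or less apart count as too close to call; every barrier below is an electronic energy in the gas phase; either member's barrier starts from the reactant at its lowest located minimum; the energies at both levels rest on the geometries optimised at B3LYP-D3(BJ)/def2-SVP.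

The propanoyl member comes to a barrier of 37.8 kcal/mol at B3LYP-D3(BJ)/def2-SVP, the ethoxycarbonyl member to one of 39.5 kcal/mol; the gap is 1.7 kcal/mol, and the lower barrier is the propanoyl member's.

At B3LYP-D3(BJ)/def2-TZVP one finds a barrier of 34.3 kcal/mol for the propanoyl member and of 35.8 kcal/mol for the ethoxycarbonyl member: the propanoyl member has the lower one, by 1.5 kcal/mol.

The change from B3LYP-D3(BJ)/def2-SVP to B3LYP-D3(BJ)/def2-TZVP moves the propanoyl member's barrier by -3.5 kcal/mol and the ethoxycarbonyl member's by -3.7 kcal/mol; the gap between the two, counted as the ethoxycarbonyl member's barrier less the propanoyl member's, changes from +1.7 kcal/mol to +1.5 kcal/mol, by 0.2 kcal/mol.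

With 269 pairs of 190 reactions of this class counted, a barrier's move has a median size of 4.1 kcal/mol, a gap's move one of 0.1 kcal/mol, and eight of ten gaps move by no more than 0.3 kcal/mol; the order that is called at B3LYP-D3(BJ)/def2-SVP, in 63 pairs, stands at B3LYP-D3(BJ)/def2-TZVP in 49, is turned round in none and is too close to call in 14; this pair is one of those counted.

With a further pair of the class in view, take the gap at B3LYP-D3(BJ)/def2-SVP as the estimate of the gap at B3LYP-D3(BJ)/def2-TZVP, usually to within 0.3 kcal/mol; a single barrier is another matter: its median move, 4.1 kcal/mol, is at least twice the gap's, 0.1 kcal/mol; the 0.3 kcal/mol comes from the spread of the gaps' moves and holds nothing of the error of either level.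

This pair's gap moves by 0.2 kcal/mol, within the 0.3 kcal/mol that eight of ten keep; and the order stands: the lower barrier is the propanoyl member's at B3LYP-D3(BJ)/def2-SVP and at B3LYP-D3(BJ)/def2-TZVP.

How often such an estimate holds was counted on some computed cases of the class; for further cases it may hold less often.

Outside that comparison, on the same geometries, the more reliable ωB97M-V/def2-TZVP gives barriers of 42.1 kcal/mol for the propanoyl member and 43.0 kcal/mol for the ethoxycarbonyl member.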